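Which bonds change in the step `[CH:4]#[N+:5][O-:2].C[C:1]1=[CH:3]CCCC1=O>>C[C@:1]12C(=O)CCC[C@H:3]1[O:2][N:5]=[CH:4]2`, and what barrier does the calculation give it?

As drawn, from left to right, this step is a 1,3-dipolar cycloaddition of a nitrile oxide to an alkene.

C4-C1 and O2-C3 are the two bonds to be made, and the drawing breaks none outright: C1-C3 drops to a single bond, and C4-N5, drawn triple, stands double in the product. The nitrile oxide `[CH:4]#[N+:5][O-:2]` is a chain of three heavy atoms: C4, which carries one hydrogen, then N5 with a positive formal charge, then O2 with a negative one. The alkene partner `C[C:1]1=[CH:3]CCCC1=O` is a ketone with a ring of six atoms, in which C1 and C3 are the two alkene carbons. C1 carries a methyl group and is bonded to the carbonyl carbon; C3 carries one hydrogen and is bonded to a ring methylene group. At the saddle point the reacting atoms form a ring of five atoms. In the product the formal charges on N5 and O2 are gone, C1 and C3 are drawn as stereocentres, and C1-C3 is shared between the ketone ring and a new ring of five atoms.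

No structure was relaxed in a solvent model: each such model acts on the gas-phase geometries as they are; each barrier stands above the separated molecules; one level serves throughout, B3LYP-D3(BJ)/def2-SVP, and the energies are electronic. This step has a barrier of 9.5 kcal/mol in the gas phase and one of 11.8 kcal/mol in a conductor-like polarizable continuum model of acetonitrile; that makes a shift of +2.3 kcal/mol. Taking the 1,540 counted steps of the class together, the same change of medium shifts the barrier by +1.6 kcal/mol in the median, and by +0.8 kcal/mol to +3.0 kcal/mol in eight of ten; this step is one of the counted; it lies within that span. As for a further step of this class, to get the barrier in the conductor-like model of acetonitrile, add 1.6 kcal/mol to the one in the gas phase, plus or minus 1.4 kcal/mol (so far does the span reach from its median); what the margin covers is the shift's spread among the counted steps, not a model's error; at 1.4 kcal/mol the margin is over half of the median's 1.6 kcal/mol: the rule says which way the barrier shifts rather than how far. This step's barrier by the rule is 9.5 kcal/mol plus 1.6 kcal/mol, which is 11.1 kcal/mol, and the calculation in the conductor-like model of acetonitrile has 11.8 kcal/mol; the gap, 0.7 kcal/mol, lies inside the margin; without the 1.6 kcal/mol of the rule the gap is 2.3 kcal/mol.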